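How far has the new carbon-carbon bond come when this step reaches its saddle point?

The step as drawn: `COC(=O)C[C:6]#[N+:8][N-:1][C:4](C)=[CH2:5]>>COC(=O)C[C:6]1=[N:8][N:1]=[C:4](C)[CH2:5]1`.

The step drawn here, read from left to right, is a 1,5-electrocyclisation of an N-vinyl nitrile imine.

Reading along the chain on the left: C5 is the methylene end of the vinyl unit, C4 carries a methyl group and joins N1, N1 joins N8, and N8 is triply bonded to C6. N8 has the formal plus charge and N1 the formal minus charge. C6 carries a methylene group that leads to the ester group. The product is drawn with a five-membered ring.

One bond has to form, C6-C5, and none breaks outright. In the drawing, C6-N8 drops to a double bond, C4-C5 drops to a single bond and N1-C4 rises to a double bond. Do these bonds shift in step with the new one? Does charge pass between the two carbons that meet?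

The bond orders are of Wiberg's kind, in the IAO basis and the charges are IAO charges, at B3LYP-D3(BJ)/def2-SVP.

The saddle point has a C6-C5 distance of 2.43 Å at the transition state, and the path ends with a C6-C5 distance of 1.50 Å at the product end of the path. The optimised saddle-point structure has C6-C5 with a bond order of 0.31 at the transition state. C6-C5 has made 25% of its change in bond order. The saddle point is early, and the path has a single stage.

Now the rest of the chain. The same structure has C6-N8 with a bond order of 2.02 at the transition state and N1-N8 with a bond order of 1.37. It also shows N1-C4 with a bond order of 1.29 and C4-C5 with a bond order of 1.56.

On to the two carbons that meet. The calculation starts from C6 with a charge of -0.03 e at the reactant end of the path and C5 with a charge of -0.37 e. The saddle point carries C6 with a charge of 0.04 e at the transition state and C5 with a charge of -0.37 e.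

Energies next. The setting, unless another is named: electronic energy, ωB97M-V/def2-TZVP//B3LYP-D3(BJ)/def2-SVP, the gas phase, with a barrier measured from the minimum at the reactant end of the path.

How high is the climb? The computed profile has a 13.0 kcal/mol barrier at ωB97M-V/def2-TZVP//B3LYP-D3(BJ)/def2-SVP in the gas phase, in electronic energy, above the minimum at the reactant end of the path.

Does a continuum solvent move that barrier? Going from the gas phase to a conductor-like polarizable continuum model of acetonitrile at B3LYP-D3(BJ)/def2-SVP, in electronic energy, lowers the barrier, counted from the reactant at its lowest located minimum, by 1.1 kcal/mol.

Where does the step end? The path closes with a reaction energy of -54.3 kcal/mol at ωB97M-V/def2-TZVP//B3LYP-D3(BJ)/def2-SVP in the gas phase, in electronic energy, between the minima at the two ends of the path.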